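Read from the drawing, `C/[C:7](O)=[C:5](\N)[N:2]=[C:1]=O` is an open chain in which the isocyanate nitrogen N2 is attached to C5, one end of a carbon-carbon double bond. C5 also carries an amino group. Its partner C7 carries a methyl group and a hydroxyl group. The isocyanate carbon C1 is doubly bonded both to N2 and to its terminal oxygen. In `C[C:7]1(O)[C:1](=O)[N:2]=[C:5]1N` the atoms C7, C1, N2 and C5 are joined in a ring, and C1 keeps its oxygen as a carbonyl group.

The bookkeeping can be done on the drawn structures alone. C7-C1 forms. C5-C7 drops to a single bond. C5-N2 rises to a double bond. N2-C1 drops to a single bond. The methyl, hydroxyl and amino groups stay where they were, so C7 ends with four single bonds and the amino group ends on the carbon of a carbon-nitrogen double bond. At the saddle point the reacting atoms form a ring of four atoms.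

The saddle point and the minima on either side of it were optimised at B3LYP-D3(BJ)/def2-SVP in the gas phase, and every other level treated below is a single point on those geometries. What remains open is quantitative. How high is the barrier for closing this ring? How does the value move when the level is changed while the geometries are kept? And where does the product minimum lie against the reactant minimum at each level?

A convention comes before any value: energies are given in electronic energy at B3LYP-D3(BJ)/def2-SVP in the gas phase, unless something else is named, and a barrier is counted from the minimum at the reactant end of the path.

For the barrier, on the geometries optimised at B3LYP-D3(BJ)/def2-SVP, the saddle point's and those of the minima on both sides, the barrier in electronic energy above the minimum at the reactant end of the path in the gas phase comes to 36.8 kcal/mol at B3LYP-D3(BJ)/def2-SVP, 37.0 kcal/mol at B3LYP/def2-SVP, 36.5 kcal/mol at M06-2X/def2-TZVP and 33.9 kcal/mol at ωB97M-V/def2-TZVP.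

The reaction energies are taken in the same order of levels. At the geometry's own level the calculation finds a 7.3 kcal/mol reaction energy in electronic energy between the minima at the two ends of the path at B3LYP-D3(BJ)/def2-SVP in the gas phase. The next level gives a 7.2 kcal/mol reaction energy in electronic energy between the minima at the two ends of the path at B3LYP/def2-SVP//B3LYP-D3(BJ)/def2-SVP in the gas phase. Then comes a 4.0 kcal/mol reaction energy in electronic energy between the minima at the two ends of the path at M06-2X/def2-TZVP//B3LYP-D3(BJ)/def2-SVP in the gas phase. The fourth value is a 0.1 kcal/mol reaction energy in electronic energy between the minima at the two ends of the path at ωB97M-V/def2-TZVP//B3LYP-D3(BJ)/def2-SVP in the gas phase.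

There remain the shifts of the barrier against the geometry's own level, for this one saddle point only. To begin, in electronic energy in the gas phase, the change from B3LYP-D3(BJ)/def2-SVP to B3LYP/def2-SVP//B3LYP-D3(BJ)/def2-SVP moves the barrier, counted from the minimum at the reactant end of the path, by 0.2 kcal/mol, which counts as about the same. Next, in electronic energy in the gas phase, the change from B3LYP-D3(BJ)/def2-SVP to M06-2X/def2-TZVP//B3LYP-D3(BJ)/def2-SVP moves the barrier, counted from the minimum at the reactant end of the path, by 0.3 kcal/mol, which counts as about the same. Finally, in electronic energy in the gas phase, the change from B3LYP-D3(BJ)/def2-SVP to ωB97M-V/def2-TZVP//B3LYP-D3(BJ)/def2-SVP lowers the barrier, counted from the minimum at the reactant end of the path, by 2.9 kcal/mol.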